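Bonds to make, reading off `C/[N+:1]([CH2-:2])=[CH:6]/C#N.N#C[C:9]#[CH:8]>>C[N:1]1[CH2:2][CH:8]=[C:9](C#N)[C@H:6]1C#N`: C6-C9 and C2-C8. Those are the two new bonds, both between carbons, and nothing is drawn as breaking outright. C9-C8 drops from a triple bond to a double bond. C2-N1 is drawn as a single bond on both sides, and I leave it at that.

The step drawn here, read from left to right, is a 1,3-dipolar cycloaddition of an azomethine ylide to an alkyne.

Now atom by atom, so I can rebuild this from the drawing later. Left-hand molecule, the ylide: N1 carries the formal plus charge and is bonded to three carbons. These are a methyl group, the methylene end C2, and C6, which is joined to it by the drawn double bond. C2 carries the formal minus charge and two hydrogens, and nothing else. C6 carries one hydrogen and a cyano group. The two carbon ends of the ylide are therefore different: one is a bare methylene, the other bears a cyano group. The methyl group sits on N1, the atom between them.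

Right-hand molecule, the alkyne: three carbons in a row, ending in a nitrogen. C8 is the terminal alkyne carbon and bears one hydrogen. C9 is the inner alkyne carbon and bears the cyano group.

Mind the pairing, which is easy to get backwards. C6-C9 joins the two carbons that each bear a cyano group. C2-C8 joins the two carbons that bear only hydrogens.

The product is a five-membered ring, running N1, C2, C8, C9, C6 and back to N1. N1 is now drawn neutral, with three single bonds to carbon, and it keeps its methyl group. C2 is a ring methylene between N1 and C8. C9-C8 is the one double bond left in the ring, with a hydrogen on C8 and a cyano group on C9. C6 carries its hydrogen and its cyano group and is drawn as a stereocentre. The two cyano groups end up on neighbouring ring atoms, and neither of them appears among the bonds that change.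

At B3LYP-D3(BJ)/def2-SVP in the gas phase: electronic energies, counted from the complex of the two partners; a bond's progress is the share made of its change in Wiberg bond order between the path's two ends. 2.7 kcal/mol up to the saddle point, -65.8 kcal/mol from end to end of the path. The saddle point in numbers: C6-C9 2.70 Å (bond order 0.13) and C2-C8 2.33 Å (bond order 0.26). There the two forming bonds have come 17% of their way on the mean; in its class, 123 steps computed alike, the median is 21% and eight of ten lie between 15% and 23%: this step lies inside that span. Halved at the median of their reaction energies, -67.2 kcal/mol, these steps show a median of 19% at the saddle points of the more downhill half and of 22% in the other half: in this class the bonds have come less far at the saddle points of the more downhill steps; this step is of the less downhill half. Over 87 classes computed alike the classes' saddle points lie at a median of 27% in the most downhill third of the classes, by their median reaction energies (-107.9 kcal/mol to -31.5 kcal/mol), of 39% in the middle third and of 51% in the third at the uphill end (-9.5 kcal/mol to +39.7 kcal/mol); this step's class, at -67.2 kcal/mol, stands in the first third; for related steps textbooks know this direction, the more downhill the earlier the saddle point, as the Hammond postulate. In this step's class the bonds have come within 6 points of the class's median in eight of ten or more of the steps: so much to allow for on a next step of the class; less far the more downhill that next step is.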